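In `CC(C)C[C:9](=O)[O:1]/[C:4](C)=[N:2]/C>>CC(C)C[C:9](=O)[N:2](C)[C:4](C)=[O:1]`, the bond to make is N2-C9 and the bond to break is O1-C9. The step drawn here, read from left to right, is a Mumm rearrangement. The reactant is an open-chain molecule in which O1 links two carbons. On one side of O1 stands C9, the carbon of a carbonyl group, which also carries an isobutyl group through its methylene end. On the other side stands C4, which carries a methyl group and is double-bonded to N2. In the reactant, N2 has two partners: C4 and the carbon of its own methyl group. C9 passes from O1 to N2. At C4, the C4-O1 bond rises to a double bond and the C4-N2 bond drops to a single bond. The product is an imide, with three carbons on N2: the methyl carbon, C4 and C9. C4 and its methyl group now form an acetyl group on N2, with O1 as its oxygen. Each barrier stands above the reactant at its lowest located minimum; a solvent model enters by single points alone, on the geometries optimised in the gas phase; all barriers rest on electronic energies from B3LYP-D3(BJ)/def2-SVP. This step's barrier is 17.6 kcal/mol in a conductor-like polarizable continuum model of acetonitrile and 17.4 kcal/mol in the SMD (solvation model based on density) continuum model of acetonitrile; the shift with the change of model is -0.2 kcal/mol. With 155 steps of this class counted, eight of ten shifts lie from -0.8 kcal/mol to -0.3 kcal/mol, around a median of -0.5 kcal/mol; this step is one of the counted; it lies above that span. If a further step of this class is in question, the class's rule gives that step's barrier in the SMD model of acetonitrile as the one in the conductor-like model of acetonitrile less 0.5 kcal/mol, plus or minus 0.3 kcal/mol, the span's greatest distance from the median; that margin is on the change of model alone; more than half of the median shift is margin here (0.3 kcal/mol of 0.5 kcal/mol): the direction carries to a further step, the size much less so. For the step at hand, 17.6 kcal/mol less 0.5 kcal/mol gives 17.1 kcal/mol; computed in the SMD model of acetonitrile, the barrier is 17.4 kcal/mol, and that leaves 0.3 kcal/mol, inside the margin; had nothing been taken off, only 0.2 kcal/mol would lie between the two: this step is served better without the rule; a step past the span's end nearer the median may still be inside the margin, which goes by the longer side.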